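`C/[N+:7]([CH2-:3])=[CH:6]\[C:8](C)=O.CO[C:2]#[CH:9]>>CO[C:2]1=[CH:9][CH2:3][N:7](C)[C@@H:6]1[C:8](C)=O`

`CC(=O)/[CH:6]=[N+:7](\C)[CH2-:3].FC(F)(F)[C:2]#[CH:9]>>CC(=O)[C@@H:6]1[N:7](C)[CH2:3][CH:9]=[C:2]1C(F)(F)F`

The pair shown is made of two reactions of a single class: from left to right as drawn, a 1,3-dipolar cycloaddition of an azomethine ylide to an alkyne each time.

The single change between the two drawings is one group: a methoxy group in the methoxy member, a trifluoromethyl group in the trifluoromethyl member. The left-hand side of each reaction holds two molecules. One is the azomethine ylide, with an acetyl group on C6, a double bond from C6 to N7, and a methylene end, C3, bearing the negative formal charge beside the positive N7. The other is a terminal alkyne, with C2 triple-bonded to C9 and a hydrogen on C9. The right-hand side holds one neutral molecule with a five-membered ring, which contains one nitrogen atom and one carbon-carbon double bond. In both members, the right-hand side has two bonds that the left-hand side lacks: C6-C2 and C3-C9. No bond is gone entirely: C2-C9 drops to a double bond, and the carbon-nitrogen double bond of the ylide becomes a single bond. The changed group sits on C2 on each side, directly on an atom whose bonds change: on an alkyne carbon at the left, on a ring carbon of the new double bond at the right.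

One definition serves both members: right-hand side less left-hand side, taken between the separate, relaxed molecules of the two sides; the four numbers rest on the structures optimised at B3LYP-D3(BJ)/def2-SVP; reaction energies are ranked with their signs, the more negative being the lower, and not ranked at 1.0 kcal/mol or less apart; only the level changes; the reaction energies stay electronic and in the gas phase.

The reaction energies at B3LYP-D3(BJ)/def2-SVP are -79.4 kcal/mol (the methoxy member) and -78.8 kcal/mol (the trifluoromethyl member); with a difference of 0.6 kcal/mol no lower member is named.

The methoxy member's reaction energy at B3LYP-D3(BJ)/def2-TZVP amounts to -71.9 kcal/mol, the trifluoromethyl member's to -70.3 kcal/mol: the methoxy member is lower in reaction energy by 1.6 kcal/mol.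

On paper, the trifluoromethyl member's reaction forwards and the methoxy member's backwards add up to an exchange, whose energy is the trifluoromethyl member's reaction energy less the methoxy member's.

Between B3LYP-D3(BJ)/def2-SVP and B3LYP-D3(BJ)/def2-TZVP the shifts in reaction energy are +7.5 kcal/mol for the methoxy member, +8.5 kcal/mol for the trifluoromethyl member; with its sign, the difference is +0.6 kcal/mol before and +1.6 kcal/mol after the change, 1.0 kcal/mol apart.

In this class, where 545 pairs of 374 reactions are counted, 0.5 kcal/mol is the median size of a difference's change, 7.3 kcal/mol that of a reaction energy's shift; in eight pairs out of ten the change is 0.9 kcal/mol or less; 468 pairs can be ranked at B3LYP-D3(BJ)/def2-SVP, and at B3LYP-D3(BJ)/def2-TZVP the ranking is unchanged in 448, reversed in none and lost, as too close, in 20; this pair was itself counted.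

For a pair of the class that was not counted, the difference at B3LYP-D3(BJ)/def2-TZVP can be put equal to the one at B3LYP-D3(BJ)/def2-SVP, a rule that is off by 0.9 kcal/mol or less eight times out of ten; the ranking is kept in 448 of 468 ranked pairs; for a single reaction energy the median shift is 7.3 kcal/mol, two times the difference's 0.5 kcal/mol or more; the accuracy of either level is not what these counts test.

This pair: a change of 1.0 kcal/mol in the difference, outside the 0.9 kcal/mol that covers eight pairs in ten; at B3LYP-D3(BJ)/def2-SVP no lower member can be named, while at B3LYP-D3(BJ)/def2-TZVP the methoxy member lies lower.

How often such an estimate holds was counted on some computed cases of the class; for further cases it may hold less often.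

B3LYP-D3(BJ)/def2-TZVP puts the reaction energies too high: on the same geometries ωB97M-V/def2-TZVP gives -83.6 kcal/mol for the methoxy member and -81.9 kcal/mol for the trifluoromethyl member.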